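`c1cc2[c:9]([cH:8]c1Br)[c:4](-[c:1]1[n:2]cnc3[c:7]1[cH:3]ccc3)[cH:5][nH]2`

A: The molecule has two ring systems. One is a quinazoline, a six-membered ring with two nitrogens fused to a benzene ring. The other is an indole, a five-membered ring with one nitrogen fused to a benzene ring that carries bromine. A single bond joins them, from C1 of the diazine ring to C4 of the five-membered ring:

`c1cc2[c:9]([cH:8]c1Br)[c:4](-[c:1]1[n:2]cnc3[c:7]1[cH:3]ccc3)[cH:5][nH]2`

B: That single bond, C1-C4, is the moving part, and each ring system turns about it as one unit. The step is the passage of two joined aromatic rings through a common plane.

A: On the quinazoline side, C1 is bonded to N2 and C7, and on the indole side, C4 is bonded to C5 and C9. Next to the axis, C9 belongs to a fused ring, C5 bears a hydrogen, C7 belongs to a fused ring and N2 is bare.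

B: H3 sits on the benzene carbon bonded to C7, H5 sits on C5, and H8 sits on the benzene carbon bonded to C9, beside the carbon with bromine. In the flat form C7 lines up with C5, and N2 with C9.

A: Two parts follow, a forecast made from the drawing alone and then the calculation. Both geometries and energies were taken from a neural network potential, OrbMol v2.

B: The forecaster took the N2 side first and judged the approach of the ring nitrogen's lone pair to H8 roomy, even mildly attractive, like a weak hydrogen bond. The real strain, the forecaster thought, lay on the other side, where C7 facing C5 pushed H3 towards H5, though the five-membered ring splayed its outer bonds away and left extra room. Electron donation from the pyrrole-like ring into the electron-poor diazine ring favoured flatness, yet the forecaster doubted that it could fully overcome the repulsion between H3 and H5. The minimum was therefore placed at a moderate twist, less than a fully peri-hindered pair was thought to need. For the barrier, the forecaster added the strain between H3 and H5 to the bond-angle distortion, took away the regained conjugation and the attraction between H8 and N2, and judged that these largely offset and left a low barrier. The angles at C1 and C4 were expected to open slightly in the flat form, and the bromine was dismissed as too remote to matter.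

A: The calculation followed the turn about C1-C4 from the start, over the saddle point, to the end. The potential imitates ωB97M-V with def2-TZVPD.

B: Take the geometry along that path first. The twist of one ring against the other moves from about 35° through 0° in the transition state to about 35°. The guess of 38° for the twist at the start was about 3° too wide. The torsion angle C7-C1-C4-C9 measures 180° at the transition state. C1-C4 measures 1.47 Å at the saddle, against 1.46 Å at the start and 1.46 Å at the end. The angle C7-C1-C4 goes from 123° at the start to 127° at the transition state and to 123° at the end.

A: Which contacts stand out in the flat form?

B: On the edge where C7 faces C5, the closest contact at the transition state is H3···H5 at 1.76 Å. On the edge where N2 faces C9, the closest contact at the saddle point is N2···H8 at 2.34 Å.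

A: What does the passage cost in energy?

B: Barriers start from the starting form, in gas-phase electronic energy. The computation returns a saddle point 3.1 kcal/mol above the start. The barrier is that of a single initial conformer.

A: The guess of 2.2 kcal/mol for the barrier turned out 0.9 kcal/mol too low.

B: End minus start is 0.0 kcal/mol, too little to call one the lower.

A: The passage with C7 facing C9 was not computed.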